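At the reactant end of the path stands `N#C[CH2:7][C:4]#[N:6]`, a methylene carbon C7 that carries two cyano groups. One cyano group keeps its place throughout and takes no part. In the other, the carbon C4 is bonded to C7 and is triply bonded to the terminal nitrogen N6. The product `N#C[CH2:7][N+:6]#[C-:4]` holds the same atoms, but there C7 is attached to N6, which bears a formal positive charge, and C4 is the terminal atom with a formal negative charge. Two bonds must therefore change. N6-C7 forms. C4-C7 breaks. The link between C4 and N6 is drawn triple on both sides. C7 passes from one end of this two-atom unit to the other, so the reacting atoms C4, N6 and C7 make up a ring of three atoms at the transition state.

Several questions are open. Does the migration run through an intermediate, or is there one continuous passage? Where on the path does the transition state lie? How far has each of the two bonds changed at a given point? How high is the barrier?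

Two conventions are needed for the answers. For the bonds, by bond order is meant the Wiberg bond order in the IAO basis. For the energies, unless something else is named, an energy here is an electronic energy at B3LYP-D3(BJ)/def2-SVP in the gas phase, and a barrier is counted from the minimum at the reactant end of the path.

On the matter of an intermediate, the calculation gives a plain result: the path has a single stage.

The place to look now is the triangle of C4, N6 and C7 near the start of the stretch, in particular the distance from C7 to each end of the cyano unit. The calculation gives that at 4% of the stretch of the path in which the bonds change the electronic energy at B3LYP-D3(BJ)/def2-SVP in the gas phase is 42.0 kcal/mol above the minimum at the reactant end of the path, with N6-C7 at 2.19 Å (bond order 0.07), C4-C7 at 1.55 Å (0.94).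

The next thing to look at is the top of the profile, where C7 stands between its old partner and its new one. According to the calculation, the transition state comes at 44% of the stretch of the path in which the bonds change, and judged by how far the bond changes have come, the transition state is central. The molecule there is described by the same quantities: at 44% of the stretch of the path in which the bonds change the electronic energy at B3LYP-D3(BJ)/def2-SVP in the gas phase is 64.4 kcal/mol above the minimum at the reactant end of the path, with N6-C7 at 1.83 Å (bond order 0.46), C4-C7 at 1.80 Å (0.54).

How are the two bond changes placed on the path? The calculation gives that C4-C7 is half changed at 44% of the stretch of the path in which the bonds change. For the other bond, N6-C7 is half changed at 48% of that stretch.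

The height of the profile comes next. The calculation gives a 64.4 kcal/mol barrier in electronic energy above the minimum at the reactant end of the path at B3LYP-D3(BJ)/def2-SVP in the gas phase. An energy evaluated on the same geometries with the second method gives a 59.3 kcal/mol barrier in electronic energy above the minimum at the reactant end of the path at ωB97M-V/def2-TZVP//B3LYP-D3(BJ)/def2-SVP in the gas phase.

What remains is the product end of the stretch, where the attention goes to the contact of C7 with N6 and to its separation from C4. The calculation gives that at 99% of the stretch of the path in which the bonds change the electronic energy at B3LYP-D3(BJ)/def2-SVP in the gas phase is 39.5 kcal/mol above the minimum at the reactant end of the path, with N6-C7 at 1.48 Å (bond order 0.93), C4-C7 at 2.27 Å (0.06).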